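`COC[CH2:5][OH:7].C[N:9]=[CH2:1]`

The bonds to be made are H5-C1 and H7-N9, and those to be broken are H5-C5 and O7-H7, in this reaction: `COC[CH2:5][OH:7].C[N:9]=[CH2:1]>>COC[CH:5]=[O:7].C[NH:9][CH3:1]`. The step drawn here, read from left to right, is an uncatalysed transfer of two hydrogens from an alcohol to an imine. The alcohol `COC[CH2:5][OH:7]` has O7 bound to C5 and H7 bound to O7; C5 also carries H5, a second hydrogen and a methoxymethyl group. The imine `[CH2:1]=[N:9]C` has a double bond between C1 and N9, with two hydrogens on C1 and a methyl group on N9. H5 passes from C5 to C1, and H7 passes from O7 to N9. C5-O7 rises to a double bond, and C1-N9 drops to a single bond. The aldehyde `COC[CH:5]=[O:7]` has C5 as its carbonyl carbon. In the amine `C[NH:9][CH3:1]`, N9 carries the former H7 and two methyl groups, one of them built on C1 with the former H5 as its third hydrogen. The level is B3LYP-D3(BJ)/def2-SVP throughout, and the kind of energy is electronic; the geometries are those optimised in the gas phase, and a solvent model enters by single-point energies on them; the zero of every barrier is the separated molecules. From the gas phase to a conductor-like polarizable continuum model of acetonitrile this step's barrier goes from 19.7 kcal/mol to 20.1 kcal/mol; the shift with the change of medium is +0.4 kcal/mol. Among the steps counted for the class, 167 in all, the shifts centre on a median of +1.3 kcal/mol, with eight of ten inside +0.6 kcal/mol to +1.9 kcal/mol; this step, itself counted, lies below that span. Turning to a further step of this class, the estimate of the barrier in the conductor-like model of acetonitrile is the value in the gas phase plus 1.3 kcal/mol, plus or minus 0.7 kcal/mol (so far does the span reach from its median); what the margin covers is the shift's spread among the counted steps, not a model's error; at 0.7 kcal/mol the margin is over half of the median's 1.3 kcal/mol: the rule says which way the barrier shifts rather than how far. This step's barrier by the rule is 19.7 kcal/mol plus 1.3 kcal/mol, which is 21.0 kcal/mol; computed in the conductor-like model of acetonitrile, the barrier is 20.1 kcal/mol; the gap, 0.9 kcal/mol, lies outside the margin; with nothing added the gap would be 0.4 kcal/mol: on this step the rule does worse than leaving the barrier as it is. B3LYP-D3(BJ)/def2-SVP puts this step's gas-phase barrier too low: on the same geometries ωB97M-V/def2-TZVP gives 30.0 kcal/mol.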